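This case opens with a forecaster who saw the structures, the bonds that change, the level, the medium and what was asked. It saw no number of the calculation, neither an energy nor a length.

The reaction as drawn is `[BH3-:1][O+:4]=[CH2:2]>>[BH2:1][O:4][CH3:2]`. As drawn, from left to right, this step is a hydride shift from boron to carbon in the Lewis adduct of a borane and a carbonyl compound.

On the left, B1 carries H1 and two further hydrogens and is bonded to O4, and O4 is doubly bonded to C2, which carries two hydrogens. The drawing puts a formal negative charge on B1 and a formal positive charge on O4. On the right, O4 is singly bonded to B1 and to C2, B1 keeps two hydrogens, C2 carries three, and no formal charge remains. H1-C2 forms and B1-H1 breaks in the same step, and C2-O4 drops to a single bond. What was asked came to three matters: the barrier, the lengths of B1-H1 and H1-C2 at the transition state, and the position of that transition state along the path.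

The forecaster reasoned that the formal positive charge on O4 would leave C2 strongly electrophilic. It reasoned that the formal negative charge on B1 would make the hydrogens there hydridic. The forecaster thought that H1 would then have a short and well-aligned path to C2. The forecaster argued that the step should be strongly favourable because a strong carbon-hydrogen bond and a strong boron-oxygen single bond would be gained against a weaker boron-hydrogen bond and the pi part of the carbon-oxygen bond. The forecaster concluded that the shift should be easy because the adduct would be pre-organized and the driving force would be large. With such a driving force, the transition state should come early. B1-H1 should be stretched only moderately, while H1-C2 should remain long, well above a normal carbon-hydrogen distance. The transition state should look more like the reactant than the product.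

The calculation allows these matters to be taken one at a time. Energies from here on follow one convention: unless something else is named, an energy here is an electronic energy with zero-point energy at ωB97M-V/def2-TZVP on geometries from B3LYP-D3(BJ)/def2-SVP in the gas phase, and a barrier is counted from the minimum at the reactant end of the path. Between the two ends of the path stands a -43.3 kcal/mol reaction energy in electronic energy with zero-point energy between the minima at the two ends of the path at ωB97M-V/def2-TZVP//B3LYP-D3(BJ)/def2-SVP in the gas phase. For the passage over the saddle point the calculation assigns a barrier in electronic energy with zero-point energy above the minimum at the reactant end of the path at ωB97M-V/def2-TZVP//B3LYP-D3(BJ)/def2-SVP in the gas phase that comes to 12.8 kcal/mol. The blind forecast of 8.0 kcal/mol for the barrier in electronic energy with zero-point energy above the minimum at the reactant end of the path at ωB97M-V/def2-TZVP//B3LYP-D3(BJ)/def2-SVP in the gas phase came out 4.8 kcal/mol too low.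

The energies leave the geometry of the passage open. The path runs in one stage, through a saddle point with a single imaginary frequency of 395i cm-1. H1-C2 makes up 99% of the stretching of the two forming and breaking bonds in the imaginary mode, and B1-H1 makes up 1% of the stretching of the two forming and breaking bonds in the imaginary mode.

The bond that breaks comes up next. The computed path has B1-H1 at 1.22 Å at the reactant end of the path and B1-H1 at 1.24 Å at the transition state. The forecast of 1.33 Å for B1-H1 came out 0.09 Å too long, which counts as a hit.

The bond that forms is the other length in question. For it the optimised structures have H1-C2 at 1.10 Å at the product end of the path and H1-C2 at 2.14 Å at the transition state. The forecast of 1.55 Å for H1-C2 came out 0.59 Å too short.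

The look of the saddle point remains. The bond orders are of Wiberg's kind, in the IAO basis and the charges are IAO charges, at B3LYP-D3(BJ)/def2-SVP. How far have the bonds come at that point? The calculation assigns a bond order of 0.05 for H1-C2 at the transition state and a bond order of 0.89 for B1-H1. The bonds to O4 show a bond order of 1.65 for C2-O4 and a bond order of 0.49 for B1-O4. H1-C2 stands at 5% of its change in bond order, and B1-H1 stands at 9% of its change in bond order. On average the two forming and breaking bonds stand at 7% of their change in bond order. The blind forecast that the transition state would be early holds: the saddle point is early.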